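I start with what is drawn. The reactant is `[CH2:8]1[C@H]2[N:6]1CC21CC1`. N6 and C8 share a three-membered ring with a stereocentre carbon. That same carbon and N6 also belong to a four-membered ring. The four-membered ring holds a methylene next to N6 and a spiro carbon, which carries a cyclopropane. N6 is a neutral amine with three carbon neighbours. C8 is a methylene, bonded directly to N6, and H8 is one of its hydrogens.

Next, the change. The product is `[CH-:8]1[C@H]2[NH+:6]1CC21CC1`. C8-H8 breaks. N6-H8 forms. N6 is drawn with a positive charge and C8 with a negative one. The three reacting atoms form a ring of three at the transition state.

What would I expect from that alone? The forecaster reasoned that H8 would have to migrate between two atoms already bonded to each other, along a strongly bent route. It reasoned that the charge-separated product should lie very high with no solvent to help. The forecaster thought the small-ring carbon would hold its lone pair somewhat more willingly than an open-chain carbon would. It thought that the protonated ring nitrogen would take the proton poorly. The forecaster concluded that the saddle point should stand close to the product in energy and structure. It expected the bond from carbon to hydrogen to go ahead of the new bond to nitrogen. The forecaster pictured a lone hydrogen crossing one saddle point, so it expected one continuous stage. It guessed that the barrier would be the reaction energy plus a small extra for the bent geometry.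

Now I walk the path. Conventions come in at this point: barriers are counted from the minimum at the reactant end of the path; unless something else is named they are given in electronic energy, in the gas phase, at B3LYP-D3(BJ)/def2-SVP. Also, bond orders are Wiberg bond orders in the IAO basis and charges are IAO charges.

I look at H8 on the way up and ask where it stands between C8 and N6. At this level, 27% into the stretch of the path in which the bonds change, the energy at B3LYP-D3(BJ)/def2-SVP stands at 55.8 kcal/mol; N6-H8 is 1.42 Å long (bond order 0.20), C8-H8 is 1.18 Å long (0.73).

Now I move on to the top and look at the same two distances. The calculation gives this: 55% into that stretch the energy stands at 65.6 kcal/mol; N6-H8 is 1.16 Å long (bond order 0.55), C8-H8 is 1.41 Å long (0.35).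

Where does the saddle point sit? On that, the blind forecast that the transition state would be late holds: the saddle point is late.

On the sequence of the two bonds: the forecast that C8-H8 would change before N6-H8 along the path stays open: the calculation does not settle it.

On the course of the path: the forecast that the path would run in one stage holds: the path has a single stage.

How high is the climb? This level of theory gives a barrier of 65.6 kcal/mol in electronic energy above the minimum at the reactant end of the path at B3LYP-D3(BJ)/def2-SVP in the gas phase, and beside it stands a barrier of 65.3 kcal/mol in electronic energy above the minimum at the reactant end of the path at ωB97M-V/def2-TZVP//B3LYP-D3(BJ)/def2-SVP in the gas phase.

As for the height, the blind forecast of 75.0 kcal/mol for the barrier in electronic energy above the minimum at the reactant end of the path at B3LYP-D3(BJ)/def2-SVP in the gas phase came out 9.4 kcal/mol too high.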